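I begin with what the forecaster could see: the drawn step `CN(C)[C:3]([O:9][CH2:1][C:2](Br)=[CH2:7])=[S:8]>>CN(C)[C:3](=[O:9])[S:8][CH2:7][C:2](Br)=[CH2:1]`, the bonds that change, the level, the medium and the question. It could see no number of the calculation.

I read the left side myself. C3 carries the dimethylamino group. C3 is double-bonded to S8 and single-bonded to O9. O9 is bonded to C1, C1 is bonded to C2, and C2 carries the bromine. C2 is double-bonded to C7. Now the right side. S8 is bonded to C7. C3 is double-bonded to O9. C2 is double-bonded to C1, and the bromine stays on C2. So S8-C7 forms and O9-C1 breaks. C3-O9 rises to a double bond and S8-C3 drops to a single bond. C1-C2 rises to a double bond and C2-C7 drops to a single bond. I commit to that bookkeeping.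

The step drawn here, read from left to right, is a concerted [3,3] rearrangement of an O-allylic thiono compound to the S-allylic thiolo compound.

Next comes the forecast. The forecaster reasoned that a carbon-oxygen double bond plus a carbon-sulfur single bond would be much more stable than a carbon-sulfur double bond plus a carbon-oxygen single bond. It concluded that the step should be strongly exothermic. It inferred that the transition state should be early. The forecaster thought that the dimethylamino group would donate into C3 and would lower the barrier. It judged sulfur large and soft, so S8-C7 should be long at the transition state. It argued that O9-C1 would be stretched from a shorter start. The forecaster guessed one figure for the barrier and one length for each of these two bonds.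

Now I turn to the calculation. How high is the climb? What follows is electronic energy at ωB97M-V/def2-TZVP on geometries from B3LYP-D3(BJ)/def2-SVP in the gas phase wherever nothing else is named, with each barrier counted from the reactant at its lowest located minimum. With the saddle point and the minima on both sides kept as optimised at B3LYP-D3(BJ)/def2-SVP, the barrier in electronic energy above the reactant at its lowest located minimum in the gas phase comes to 29.6 kcal/mol at B3LYP-D3(BJ)/def2-SVP, 29.7 kcal/mol at B3LYP/6-31G(d), 30.4 kcal/mol at PBE0-D3(BJ)/def2-TZVP, 34.4 kcal/mol at ωB97X-D/def2-TZVP and 34.4 kcal/mol at ωB97M-V/def2-TZVP. The blind forecast of 27.0 kcal/mol for the barrier in electronic energy above the reactant at its lowest located minimum at ωB97M-V/def2-TZVP//B3LYP-D3(BJ)/def2-SVP in the gas phase was 7.4 kcal/mol too low.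

Then the geometry. The atoms O9, C1, C2, C7, S8 and C3 form a ring of six atoms at the saddle point, and the ring is a chair. I take S8-C7 now. The calculation has S8-C7 measuring 1.83 Å at the product end of the path, and the optimised structure has S8-C7 measuring 2.47 Å at the transition state. The forecast of 2.60 Å for S8-C7 was 0.13 Å too long, which counts as a hit.

Over to the other end of the ring. Here I have O9-C1 measuring 1.43 Å at the reactant end of the path. Next comes O9-C1 measuring 1.83 Å at the transition state. The forecast of 2.05 Å for O9-C1 was 0.22 Å too long.

I want one more measure. By bond order is meant the Wiberg bond order in the IAO basis, by charge the IAO charge, at B3LYP-D3(BJ)/def2-SVP. How far has each bond come? The optimised saddle point shows a bond order of 0.38 for S8-C7 at the transition state and a bond order of 0.47 for O9-C1. Around the ring I find a bond order of 1.33 for C3-O9 and a bond order of 1.26 for S8-C3. The carbon chain shows a bond order of 1.33 for C1-C2 and a bond order of 1.50 for C2-C7.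

Now I put those on a common scale. S8-C7 has covered 39% of the way to its product bond order, and O9-C1 has covered 49% of the way to its product bond order. On average the two forming and breaking bonds stand at 44% of their change in bond order. The two bonds carry a synchronicity of 0.88 at the transition state. Along the path the bonds change in one stage.

Where on the path does the saddle point stand? The blind forecast that the transition state would be early does not hold: the saddle point is central.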